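`FC(F)[C:4]#[N+:2][S-:5].C1C[C:6](=[O:8])CCO1>>FC(F)[C:4]1=[N:2][S:5][C:6]2(CCOCC2)[O:8]1`

`FC(F)(F)[C:4]#[N+:2][S-:5].C1C[C:6](=[O:8])CCO1>>FC(F)(F)[C:4]1=[N:2][S:5][C:6]2(CCOCC2)[O:8]1`

The pair shown is made of two reactions of a single class: from left to right as drawn, a 1,3-dipolar cycloaddition of a nitrile sulfide to a carbonyl group each time.

The difluoromethyl member and the trifluoromethyl member have one partner in common on the left-hand side: a six-membered cyclic ketone with a ring oxygen atom opposite the carbonyl carbon C6, whose carbonyl oxygen is O8. The second partner in each member is a nitrile sulfide, an open chain of C4, N2 and S5, with a formal positive charge on N2 and a formal negative charge on S5. The right-hand side of each member is one neutral molecule. It has two rings that share a carbon atom: the six-membered ring of the ketone and a new five-membered ring holding carbon, nitrogen, sulfur and oxygen. Two bonds form, C4-O8 and S5-C6, and no bond is lost outright. O8-C6 drops to a single bond, and C4-N2, triple on the left-hand side, is a double bond on the right-hand side. The formal charges on N2 and S5 are gone. The one changed group is the difluoromethyl group in the difluoromethyl member and the trifluoromethyl group in the trifluoromethyl member. On both sides of each reaction it is bonded directly to C4, an atom whose bonds change.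

For both members the reaction energy is taken between the separate, relaxed molecules of the two sides, right-hand side less left-hand side; reactants and products keep their gas-phase structures, and the solvent model is applied to these in a single-point calculation; which member has the lower, that is the more negative, reaction energy is said only for differences above 1.0 kcal/mol; the four reaction energies are electronic energies, computed at B3LYP-D3(BJ)/def2-SVP. Taken in the gas phase, the reaction energy is -38.7 kcal/mol in the difluoromethyl member's case and -39.0 kcal/mol in the trifluoromethyl member's; neither is named as the lower, since 0.3 kcal/mol is too close to call. In a conductor-like polarizable continuum model of toluene, -36.7 kcal/mol is computed as the reaction energy of the difluoromethyl member, -37.9 kcal/mol as that of the trifluoromethyl member; the trifluoromethyl member's reaction energy is the lower of the two, by 1.2 kcal/mol. Subtracting the difluoromethyl member's reaction energy from the trifluoromethyl member's gives the energy of a formal exchange: the trifluoromethyl member's reaction forwards, the difluoromethyl member's backwards. Between the gas phase and the conductor-like model of toluene the shifts in reaction energy are +2.0 kcal/mol for the difluoromethyl member, +1.1 kcal/mol for the trifluoromethyl member; the difference between the two changes by 0.9 kcal/mol, from -0.3 kcal/mol to -1.2 kcal/mol. Within the class (38 counted pairs from 36 reactions), a pair's difference changes by a median of 0.9 kcal/mol, against 2.4 kcal/mol for a reaction energy alone, both as sizes; in eight pairs out of ten the change is 1.4 kcal/mol or less; ranking is possible in the gas phase for 31 pairs: in the conductor-like model of toluene the ranking comes out the same in 29, opposite in none, too close to call in 2; this pair was itself counted. In the case of one more pair from this class, no correction is applied: the difference in the gas phase is taken over in the conductor-like model of toluene, and eight times out of ten that misses by 1.4 kcal/mol or less; in 29 of the 31 ranked pairs the lower member stays the same; for a single reaction energy the median shift is 2.4 kcal/mol, two times the difference's 0.9 kcal/mol or more; the 1.4 kcal/mol reflects how the differences scatter, not how accurate the continuum model is. Carried over unchanged, this pair's difference would be off by 0.9 kcal/mol, within the 1.4 kcal/mol allowed; and a ranking is possible in the conductor-like model of toluene (the trifluoromethyl member lower) but not in the gas phase.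

How often such an estimate holds was counted on some computed cases of the class; for further cases it may hold less often.

With the geometries unchanged, a better level, ωB97M-V/def2-TZVP, gives gas-phase reaction energies of -46.8 kcal/mol for the difluoromethyl member and -47.8 kcal/mol for the trifluoromethyl member.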